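What could be seen before any calculation, and what was hidden? The forecaster had the two drawn molecules, the bonds that change, the method and the question; it had no energy, no length and no charge. The reaction is `Cl[C:3](=[CH2:8])[CH:6]=[O:1].C1C[CH:9]=[CH:2]O1>>Cl[C:3]1=[CH:6][O:1][C@H:2]2OCC[C@H:9]2[CH2:8]1`, and partner A is `[CH2:8]=[C:3](Cl)[CH:6]=[O:1]`, which bears O1, C3, C6 and C8, and partner B is `[CH:9]1=[CH:2]OCC1`, which bears C2 and C9. On the drawings, C8-C9 forms and O1-C2 forms, so a new ring closes beside the ring that partner B brings along.

The forecaster reasoned that chlorine and the aldehyde group make the four-atom partner poor in electrons. It reasoned that the ring oxygen of the other partner makes C9 the nucleophilic carbon, and that C2 would carry positive charge to be captured by O1 only afterwards. The carbon-carbon bond was therefore expected to be the more advanced of the two at the saddle point, and the carbon-oxygen contact was expected to stay much longer. For the barrier, the forecaster argued that the electronic pairing should keep the enthalpic cost down, but that the loss of freedom in a tight arrangement would push the free energy up again. With one bond partly made and the other hardly started, the saddle point was expected to lie on the early side of the path.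

What has to be known first is the geometry where the two partners meet. There the reacting atoms form a ring of six in the exo arrangement, and the optimised structure has C8-C9 measuring 2.00 Å at the transition state. On that carbon-carbon distance, the forecast of 2.10 Å for C8-C9 came out 0.10 Å too long, which counts as a hit. What of the other contact? The same structure shows O1-C2 measuring 2.46 Å. The forecast of 2.55 Å for O1-C2 came out 0.09 Å too long, which counts as a hit.

A distance alone does not tell how much bonding there is. For that a convention is needed: charges are IAO charges and bond orders are Wiberg bond orders in the IAO basis, at B3LYP-D3(BJ)/def2-SVP. By this count the bond order of C8-C9 at the transition state, 0.49, is larger than that of O1-C2, 0.15. How does that compare with the whole change each bond must undergo? Here C8-C9 stands at 49% of its change in bond order at the transition state, while O1-C2 stands at 16% of its change in bond order. For the pair, on average the two forming bonds stand at 32% of their change in bond order. As to where on the path the saddle point lies, the blind forecast that the transition state would be early holds: this is an early transition state.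

Does charge pass between the molecules? In the calculation partner B has given up 0.29 e of charge at the transition state.

The question of height remains, and it needs its own convention: unless something else is named, an energy here is a free energy (harmonic, 1 atm) at ωB97X-D/def2-TZVP on geometries from B3LYP-D3(BJ)/def2-SVP in the gas phase, and a barrier is counted from the complex of the two partners. The climb comes out as a barrier of 24.8 kcal/mol in free energy (harmonic, 1 atm) above the complex of the two partners at ωB97X-D/def2-TZVP//B3LYP-D3(BJ)/def2-SVP in the gas phase. Against this value, the blind forecast of 18.5 kcal/mol for the barrier in free energy (harmonic, 1 atm) above the complex of the two partners at ωB97X-D/def2-TZVP//B3LYP-D3(BJ)/def2-SVP in the gas phase came out 6.3 kcal/mol too low.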